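What can be read off the drawing before any number is asked for? The reactant `O/N=[CH:8]\[C:9](=[O:6])[NH:5]O` has a carbonyl carbon, C9, at its centre. C9 carries the oxygen O6, the nitrogen N5 and the carbon C8. N5 bears one hydrogen and a hydroxyl group. C8 bears one hydrogen and is doubly bonded to a nitrogen that carries a hydroxyl group of its own. The products are `[O+:6]#[C-:9]` and `O/N=[CH:8]\[NH:5]O`. So C9 leaves with O6 alone. N5-C9 breaks, C9-C8 breaks, and N5-C8 forms. N5, C8 and C9 make a ring of three atoms at the transition state, and O6 stands outside that ring.

What would somebody say who had only these drawings? The forecaster reasoned that the lone pair on N5 could reach for C8, and it thought the departing small molecule would make the closing part of the path cheap. Against this, the forecaster argued that the amide unit must be given up, that a strong carbon-carbon bond must be cut, and that the bridged arrangement would be costly; it expected a demanding barrier on these counts. On the sequence, the forecaster pictured N5 leaning toward C8 while C9-C8 stretched, so that C9-C8 would change before N5-C9. It expected N5-C9 to let go only in a second phase, once the leaving fragment had taken shape. The forecaster concluded that the path would run in two stages over a single saddle, and that the transition state would be late.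

Each of these claims needs a number, and each number needs a convention. For the energies: unless something else is named, an energy here is an electronic energy at B3LYP-D3(BJ)/def2-SVP in the gas phase, and a barrier is counted from the minimum at the reactant end of the path. For the bonds: bond orders are Wiberg bond orders in the IAO basis and charges are IAO charges.

Where do the three ring atoms stand at the reactant end of the stretch? There is the distance from N5 to C8 to look at, and the two bonds that C9 has yet to give up: at 2% of the stretch of the path in which the bonds change the electronic energy at B3LYP-D3(BJ)/def2-SVP in the gas phase is 31.2 kcal/mol above the minimum at the reactant end of the path, with N5-C8 at 2.20 Å (bond order 0.04), C9-C8 at 1.51 Å (0.93), N5-C9 at 1.43 Å (1.05).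

How high is the top? The path's own level yields an 80.9 kcal/mol barrier in electronic energy above the minimum at the reactant end of the path at B3LYP-D3(BJ)/def2-SVP in the gas phase. A single-point energy on the same geometry gives an 80.9 kcal/mol barrier in electronic energy above the minimum at the reactant end of the path at ωB97M-V/def2-TZVP//B3LYP-D3(BJ)/def2-SVP in the gas phase. On the height, then: the blind forecast of 55.0 kcal/mol for the barrier in electronic energy above the minimum at the reactant end of the path at B3LYP-D3(BJ)/def2-SVP in the gas phase came out 25.9 kcal/mol too low.

Where on the path does that top lie? The transition state comes at 42% of the stretch of the path in which the bonds change. As to its position, the blind forecast that the transition state would be late does not hold: judged by how far the bond changes have come, the transition state is early.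

Beyond the top, the thing to check is which of the two bonds at C9 still has bond order left, and what has become of the link from N5 to C8. The calculation finds that at 74% of the stretch of the path in which the bonds change the electronic energy at B3LYP-D3(BJ)/def2-SVP in the gas phase is 50.5 kcal/mol above the minimum at the reactant end of the path, with N5-C8 at 1.47 Å (bond order 0.95), C9-C8 at 1.91 Å (0.30), N5-C9 at 2.12 Å (0.18).

A single point is a thin basis for a sequence, so where does each bond at C9 pass the midpoint of its change? N5-C9 reaches half of its change at 44% of the stretch of the path in which the bonds change, and C9-C8 reaches half of its change at 65% of that stretch. The new bond can be set against the carbon-carbon bond as well: along the path C9-C8 lags behind N5-C8. The blind forecast that C9-C8 would change before N5-C9 along the path does not hold: along the path N5-C9 changes before C9-C8.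

What remains is the number of phases in which all this happens. The forecast that the path would run in two stages does not hold: along the path the bonds change in one stage.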